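The forecaster thought of this step as the work of one molecule, with boron moving inside it and no partner coming in from outside. Here is the step as drawn: `CO[B:2](OC)[CH2:7][C:4](c1cccnc1)=[O:6]>>CO[B:2](OC)[O:6][C:4](c1cccnc1)=[CH2:7]`. As drawn, from left to right, this step is a 1,3-shift of boron from carbon to oxygen in an alpha-boryl ketone.

On the left, B2 carries two methoxy groups and is bonded to C7, a methylene carbon. C7 is bonded to the carbonyl carbon C4, which also bears the pyridine ring and the carbonyl oxygen O6. On the right, B2 is bonded to O6, and C7 is a methylene end doubly bonded to C4. B2 keeps both methoxy groups on the two sides, and the pyridine ring stays on C4. Reading across the arrow, B2-O6 forms and B2-C7 breaks. C7-C4 rises to a double bond, and C4-O6 drops to a single bond.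

The forecaster reasoned that the height of the barrier should depend on how willing boron would be to take up a lone pair of O6. It also expected a cost from bridging boron across the carbon and oxygen ends at the transition state. The forecaster argued that the lone pairs of the two methoxy groups should feed the empty orbital on boron and make it a weak acceptor. Attack by O6 would then get less help from boron. The forecaster judged that the pyridine ring should draw some electron density away from O6 and should also stabilize the carbon end of the product. It reasoned that these two effects would roughly cancel on the barrier. The forecaster concluded that these points should fix a single figure for the barrier.

For the geometry, the forecaster pictured boron roughly midway between C7 and O6. The bond from boron to C7 should be stretched beyond its normal length at that point. The bond from boron to O6 should still be longer than in the product. The forecaster reasoned that both bonds should have changed a good deal by then, and it judged the transition state to be central.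

Turning to the calculated path, barriers are counted from the minimum at the reactant end of the path; unless something else is named they are given in free energy (low modes after Grimme, 1 atm), in the gas phase, at ωB97M-V/def2-TZVP//B3LYP-D3(BJ)/def2-SVP. For the climb itself the calculation gives a 25.2 kcal/mol barrier in free energy (low modes after Grimme, 1 atm) above the minimum at the reactant end of the path at ωB97M-V/def2-TZVP//B3LYP-D3(BJ)/def2-SVP in the gas phase. The blind forecast of 22.0 kcal/mol for the barrier in free energy (low modes after Grimme, 1 atm) above the minimum at the reactant end of the path at ωB97M-V/def2-TZVP//B3LYP-D3(BJ)/def2-SVP in the gas phase lies 3.2 kcal/mol under the calculated value. The whole step comes out with a reaction energy of -10.3 kcal/mol in free energy (low modes after Grimme, 1 atm) between the minima at the two ends of the path at ωB97M-V/def2-TZVP//B3LYP-D3(BJ)/def2-SVP in the gas phase.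

Next come the two bonds at boron. The step starts with B2-C7 at 1.60 Å at the reactant end of the path. The optimised structure then has B2-C7 at 1.89 Å at the transition state. The forecast of 2.00 Å for B2-C7 is 0.11 Å longer than the calculated value and counts as a hit. On the oxygen side stands B2-O6 at 1.59 Å. The forecast of 1.85 Å for B2-O6 is 0.26 Å longer than the calculated value. The step ends with B2-O6 at 1.38 Å at the product end of the path.

Lengths are one measure, and bond orders and charges are another: the bond orders are of Wiberg's kind, in the IAO basis and the charges are IAO charges, at B3LYP-D3(BJ)/def2-SVP. The bonds to boron carry a bond order of 0.64 for B2-O6 at the transition state and a bond order of 0.50 for B2-C7. Along the chain from C7 to O6 the calculation has a bond order of 1.31 for C7-C4 and a bond order of 1.29 for C4-O6. Boron itself carries 0.49 e on B2 at the reactant end of the path and then 0.56 e on B2 at the transition state. Its neighbour C7 carries -0.46 e on C7 at the reactant end of the path and then -0.44 e on C7 at the transition state.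

What remains is the look of the path and of its top. Along the path the bonds change in one stage. B2-O6 stands at 60% of its change in bond order at the transition state, and B2-C7 stands at 46% of its change in bond order. On average the two forming and breaking bonds stand at 53% of their change in bond order. The blind forecast that the transition state would be central holds: the saddle point is central.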